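In `C[C:5](/[N:1]=[CH:3]/N)=[CH:4]/O>>C[C:5]1=[N:1][CH:3](N)[CH:4]1O` a hydroxyl group and a hydrogen sit on C4, a methyl group sits on C5, an amino group and a hydrogen sit on C3, and N1, bonded to C5 and C3, bears no hydrogen. In this step, as in every member of its class, a carbon-carbon bond forms, a carbon-nitrogen single bond becomes a double bond, a carbon-carbon double bond becomes a single bond and a carbon-nitrogen double bond becomes a single bond; the members are steps that start from one molecule, all from a public data set and recomputed here. Of a structure only the changing bonds, and which of them have an atom in common, decide on membership; 10 non-hydrogen atoms is the largest member's size. The reactant is an open chain of four heavy atoms, C4, C5, N1 and C3, with the double bonds C5-C4 and C3-N1 joined through the single bond C5-N1. Its C4 end is an enol, and its C3 end is an amidine. Neither the reactant nor the product carries a formal charge. The two ends of the chain are joined in this step, as the new bond C4-C3 forms. C5-C4 drops to a single bond, C3-N1 drops to a single bond, and C5-N1 rises to a double bond. The product is a four-membered ring containing one double bond, C5-N1, and C3 and C4 now each have four single bonds. On geometries from B3LYP-D3(BJ)/def2-SVP throughout: electronic energies in the gas phase, with barriers from the minimum at the reactant end of the path. The barrier of this step: 45.7 kcal/mol at M06-2X/def2-TZVP; 44.1 kcal/mol at ωB97M-V/def2-TZVP; the move, -1.6 kcal/mol. Among the 289 steps of its class computed alike the median move is -2.1 kcal/mol; between -2.8 kcal/mol and -1.5 kcal/mol lie eight of ten: this step lies inside that span. For a next step of this class computed alike, add the class's median to its barrier at M06-2X/def2-TZVP and allow 0.7 kcal/mol either way for the barrier at ωB97M-V/def2-TZVP: it held in eight of ten or more of these steps. Taken as it is, this step's barrier at M06-2X/def2-TZVP misses the one at ωB97M-V/def2-TZVP by 1.6 kcal/mol; the class's median added gives a sum of 43.6 kcal/mol, 0.5 kcal/mol away: within the allowance. The 289 steps counted include this step.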